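A: Here is the step as drawn: `O=C(OC)[C@@H:3]1CCCNN1C(=O)[C@@H](CC(NO)=O)CC(C)C.O=C1[N:9](C(=O)c2ccccc21)[O:5]>>O=C(N1[C:3](CCCN1)C(OC)=O)[C@@H](CC(=O)NO)CC(C)C.c12C(=O)[N:9]([OH:5])C(=O)c2cccc1`. The forecaster thought that the C3-H3 bond should be weakened, since the ester carbonyl could accept spin density and the neighbouring ring nitrogen could donate through its lone pair.

B: What kind of step are we calling this?

A: The reaction is a hydrogen atom transfer to the phthalimide N-oxyl radical.

B: And what did the forecaster have to go on?

A: The forecaster saw the drawings, the bonds that change, the method and the questions, and no number.

B: Would that nitrogen donate freely?

A: The forecaster reasoned that its lone pair would be tied up in the amide, which should reduce its donor power. It also expected the C3-H3 bond to be poorly aligned with that lone pair and with the ester pi system, so full stabilisation should develop only late.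

B: What else would weigh on the barrier?

A: The forecaster judged the new H3-O5 bond to be fairly strong. It reasoned that the electrophilic oxyl and the ester group should bring some polar penalty, and it expected the tertiary centre at C3 to cost some energy too. The forecaster concluded with a single figure for the barrier.

B: And the two lengths?

A: The forecaster pictured a transfer close to thermoneutral, so the transition state should be close to central. It reasoned that H3-O5 should come out shorter than C3-H3, since that bond would naturally be the shorter one.

B: Now the calculation.

A: For the energies, counting starts at the complex of the two partners, in gas-phase electronic energy. Coordinates and energies were computed with a neural network potential named OrbMol v2. The potential mimics ωB97M-V with def2-TZVPD. A small network taught on like steps at the potential's target DFT level adjusted the electronic energies and left the geometries unchanged. The step comes with a 3.8 kcal/mol reaction energy from one end of the path to the other, the products staying together as one complex. At this level, and from complex to complex, that is more uphill than the nearly thermoneutral transfer the forecaster pictured.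

B: How high is the climb?

A: The calculation shows a barrier that comes to 23.9 kcal/mol. The blind forecast of 14.0 kcal/mol for the barrier came out 9.9 kcal/mol too low. A single arrangement and conformer of the partners was followed, and a lower one may exist.

B: Take the breaking bond next. What happens to C3-H3?

A: The computed structures have C3-H3 of length 1.09 Å in the path's first minimum and C3-H3 at 1.31 Å in the transition structure. The guess of 1.30 Å for C3-H3 lay 0.01 Å too short.

B: What of N9-O5 in the radical partner?

A: The optimised geometries show N9-O5 measuring 1.25 Å at the reactant end, N9-O5 at 1.32 Å at the saddle point and N9-O5 at 1.36 Å at the product end of the path.

B: And H3-O5, the bond that forms?

A: Here the computation finds H3-O5 at 0.99 Å at the end of the path and H3-O5 at 1.24 Å in the transition state. The guess of 1.20 Å for H3-O5 turned out 0.04 Å too short. The electronic energies contain no zero-point energy, while a hydrogen moves in this step. The drawing leaves out a hydrogen bond from the former H3 to a carbonyl oxygen (three bonds from C3), present at the end. The drawing leaves out a hydrogen bond from a hydroxyl hydrogen that stays on its atom to a carbonyl oxygen (two bonds from N9), present at all three points.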